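`O=[C:6]1[O:11][C@H:8]2[CH:7]=[CH:5][C@:3]1(F)[C:10](C1CC1)=[CH:4]2>>O=[C:6]=[O:11].F[c:3]1[cH:5][cH:7][cH:8][cH:4][c:10]1C1CC1`

`O=[C:6]1[O:11][C@H:8]2[CH:7]=[CH:5][C@:3]1(C(F)(F)F)[C:10](C1CC1)=[CH:4]2>>O=[C:6]=[O:11].FC(F)(F)[c:3]1[cH:5][cH:7][cH:8][cH:4][c:10]1C1CC1`

As drawn, from left to right, either reaction is a retro-Diels-Alder loss of carbon dioxide from the bicyclic adduct of a 2-pyrone and an alkyne.

The single change between the two structures is the group on C3: the fluoro member carries a fluorine atom there, the trifluoromethyl member a trifluoromethyl group, bound through its carbon. Everything else in the drawings is shared. Each reactant is a bicyclic lactone with C3 and C8 as bridgeheads, joined by three two-atom bridges: the lactone bridge C6-O11, with a carbonyl oxygen on C6; the alkene bridge C5-C7; and the alkene bridge C10-C4, with a cyclopropyl group on C10. Any two of the bridges close a six-membered ring. C8 carries one hydrogen and is bound to O11.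

In both members two bonds break, C3-C6 and C8-O11, and no bond forms between atoms that were unbonded. O11-C6 rises to a double bond, and that unit leaves as carbon dioxide. The carbons C3, C5, C7, C8, C4 and C10 make up one ring in the reactant, and the same ring is the benzene ring of the other product; C3-C5, C3-C10, C7-C8 and C8-C4 gain double-bond character.

The changed group sits on a reacting atom: C3 is one end of the breaking bond C3-C6. C3 is also bonded to C10, so in the benzene product the changed group and the cyclopropyl group stand on neighbouring ring carbons.

Both members' barriers are counted from the reactant at its lowest located minimum; gaps of 1.0 kcal/mol or less are left uncalled; electronic energy and the level B3LYP-D3(BJ)/def2-SVP apply to every barrier here; both media use one set of geometries, optimised in the gas phase. The barriers in the gas phase are 13.0 kcal/mol for the fluoro member and 14.2 kcal/mol for the trifluoromethyl member; the gap is 1.2 kcal/mol, and the lower barrier is the fluoro member's. For the fluoro member the barrier in a conductor-like polarizable continuum model of acetonitrile is 11.0 kcal/mol, for the trifluoromethyl member it is 12.9 kcal/mol; the gap is 1.9 kcal/mol, and the lower barrier is the fluoro member's. Between the gas phase and the conductor-like model of acetonitrile the two barriers move by -2.0 kcal/mol (the fluoro member) and -1.3 kcal/mol (the trifluoromethyl member); the gap, the trifluoromethyl member's barrier less the fluoro member's, goes from +1.2 kcal/mol to +1.9 kcal/mol: a move of 0.7 kcal/mol. Among 329 counted pairs that 247 reactions of the class form, by size, the median move is 1.0 kcal/mol for a barrier and 0.4 kcal/mol for a gap, and eight gaps of ten move by 0.7 kcal/mol or less; of the 129 pairs with a called gap in the gas phase the order is the same in the conductor-like model of acetonitrile for 109, the other way round for none and too close to call for 20; the class's count takes in this pair too. For a further pair of this class, the gap in the gas phase carries over to the conductor-like model of acetonitrile as it is, within 0.7 kcal/mol in eight cases of ten; the barriers themselves move at least twice as far: 1.0 kcal/mol in the median against 0.4 kcal/mol; these numbers leave aside how near the continuum model comes to the truth. With 0.7 kcal/mol, the move of this pair's gap lies within the allowance of 0.7 kcal/mol; the fluoro member has the lower barrier in the gas phase and in the conductor-like model of acetonitrile alike: the order holds.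

How often such an estimate holds was counted on some computed cases of the class; for further cases it may hold less often.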